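Which bonds have to be made and broken, named by their atom labels, in `C[C:5]1=[C:6](OC(F)(F)F)[N:8](C)[C:1](=[O:3])[C:7]1=O>>C[C:5](/[C:6](OC(F)(F)F)=[N:8]/C)=[C:7]=O.[C-:1]#[O+:3]`?

The step drawn here, read from left to right, is a loss of carbon monoxide from a pyrrole-2,3-dione to an imidoylketene.

N8-C1 and C1-C7 break. These two bonds are the links that hold C1 in the ring. No pair of atoms is joined on the product side that stood apart on the reactant side.

What does the reactant look like? It is a five-membered ring of N8, C1, C7, C5 and C6, with a double bond between C5 and C6. C1 and C7 are neighbouring carbonyl carbons: C1 is double-bonded to O3, and C7 to an oxygen that bears no label. N8 and C5 each carry a methyl group, and C6 carries a trifluoromethoxy group.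

What stands on the other side? One product is carbon monoxide, made of C1 and O3 alone, drawn with a formal negative charge on C1 and a formal positive charge on O3. The other product is an open chain with N8 at one end and the oxygen on C7 at the other.

How are the chain's bonds drawn? N8-C6 rises to a double bond and C5-C6 drops to a single bond. C7-C5 rises to a double bond, and C7 now has a double bond on each side. C1-O3 is drawn as a triple bond in the small product.

The two levels differ in how the energy is computed, not in the structures: the geometries are those of B3LYP-D3(BJ)/def2-SVP; the energies are electronic, in the gas phase; by reaction energy is meant the difference between the separate, relaxed molecules of the two sides.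

This step's reaction energy is 35.4 kcal/mol at B3LYP-D3(BJ)/def2-SVP and 25.9 kcal/mol at B3LYP-D3(BJ)/def2-TZVP; that is a shift of -9.5 kcal/mol.

In this class, with 226 steps counted, the shift has a median of -9.1 kcal/mol, eight of ten from -9.6 kcal/mol to -8.5 kcal/mol; this step, one of those counted, lies inside that span.

With a further step of this class in hand, the reaction energy at B3LYP-D3(BJ)/def2-TZVP is estimated as the one at B3LYP-D3(BJ)/def2-SVP less 9.1 kcal/mol, with a margin of 0.6 kcal/mol, as far as that span reaches from the median; such a margin covers the move from one level to the other and says nothing of the error left at the second.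

This step by the rule: 35.4 kcal/mol less 9.1 kcal/mol comes to 26.3 kcal/mol, where B3LYP-D3(BJ)/def2-TZVP gives 25.9 kcal/mol, 0.4 kcal/mol away, inside the margin.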